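`CC(C)(C)[CH:6]=[N+:9]=[N-:2].FC(F)(F)[C:3]#[CH:7]>>CC(C)(C)[C@@H:6]1[N:9]=[N:2][CH:7]=[C:3]1C(F)(F)F`

`c1ccc([CH:6]=[N+:9]=[N-:2])cc1.FC(F)(F)[C:3]#[CH:7]>>FC(F)(F)[C:3]1=[CH:7][N:2]=[N:9][C@@H:6]1c1ccccc1`

The two reactions drawn here belong to one class: read from left to right, each is a 1,3-dipolar cycloaddition of a diazo compound to an alkyne.

The alkyne is the same in both reactions: a terminal alkyne with a trifluoromethyl group on C3 and a hydrogen on C7. The diazo end is the same as well: C6 carries one hydrogen and is double-bonded to N9, and N9 is double-bonded to N2, with a formal plus charge on N9 and a formal minus charge on N2. Two bonds form, and they are the same two in both reactions: C6-C3 and N2-C7. The diazo carbon bonds to the alkyne carbon that bears the trifluoromethyl group, and the end nitrogen bonds to the alkyne carbon that bears the hydrogen. No atom leaves and no bond breaks. C6-N9 drops to a single bond, and C3-C7 changes from a triple bond to a double bond.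

The one thing changed is the group on C6. In the tert-butyl member it is a tert-butyl group, a carbon carrying three methyl groups; in the phenyl member it is a phenyl ring, joined through one of its ring carbons. In each case the group sits directly on C6, an atom that gains a bond. Each product is a neutral five-membered ring of C6, N9, N2, C7 and C3, with a double bond between the two nitrogens and another between C7 and C3. C3 keeps its trifluoromethyl group, and C6 is now a ring carbon with four single bonds, one of them to its tert-butyl or phenyl group.

The barriers are given at B3LYP-D3(BJ)/def2-SVP, in the gas phase, all of them; either member's barrier starts from the separated molecules; one set of geometries, from B3LYP-D3(BJ)/def2-SVP, serves both kinds of energy, and the harmonic frequencies come from there too; which barrier is the lower is said only for gaps over 1.0 kcal/mol; a free energy here means 298.15 K and an ideal gas at 1 atm for every molecule; from two separated molecules a barrier in free energy also counts the free motion that is lost when the two move as one at the saddle point, which the electronic energy leaves out.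

The barriers in electronic energy are 3.6 kcal/mol for the tert-butyl member and 6.4 kcal/mol for the phenyl member; the tert-butyl member's is the lower by 2.8 kcal/mol.

In free energy the calculation gives 18.0 kcal/mol for the tert-butyl member and 19.3 kcal/mol for the phenyl member: the tert-butyl member has the lower barrier, by 1.3 kcal/mol.

The tert-butyl member's barrier moves by +14.4 kcal/mol from electronic energy to free energy, the phenyl member's by +12.9 kcal/mol; with its sign, as the phenyl member's barrier less the tert-butyl member's, the gap reads +2.8 kcal/mol and then +1.3 kcal/mol: a move of 1.5 kcal/mol.

Taking the counted pairs of the class together, 327 pairs of 313 reactions, a barrier's move has a median size of 12.8 kcal/mol, a gap's move one of 0.6 kcal/mol, and eight of ten gaps move by no more than 1.1 kcal/mol; where the gap is called in electronic energy, in 226 pairs, the order holds in free energy in 196, turns in none and is too close to call in 30; the count takes in this pair too.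

If a further pair of this class is in question, the estimate of the gap in free energy is the gap in electronic energy, to within 1.1 kcal/mol in eight cases of ten; the barriers themselves move at least twice as far: 12.8 kcal/mol in the median against 0.6 kcal/mol; what is counted is what the change of the kind of energy does to a pair's gap, not the error of the harmonic treatment.

Worked on this pair: a move of 1.5 kcal/mol, beyond the allowance of 1.1 kcal/mol; the order of the two holds, with the tert-butyl member the lower in electronic energy as in free energy.

How often such an estimate holds was counted on some computed cases of the class; for further cases it may hold less often.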